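Here is the step as drawn: `O=c1o[cH:8][cH:6][cH:1][cH:7]1.Clc1cccc([CH:9]=[CH2:2])c1>>O=C1O[C@H:8]2[CH:6]=[CH:1][C@@H:7]1[CH2:2][C@H:9]2c1cccc(Cl)c1`. In the ring of `O=c1[cH:7][cH:1][cH:6][cH:8]o1`, C8 carries the ring oxygen and C7 sits next to the carbonyl carbon, with C6 and C1 lying between them. In `[CH2:2]=[CH:9]c1cccc(Cl)c1`, C9 bears the aryl ring with its meta chlorine, and C2 is the methylene end of the vinyl group. Two bonds must form: C7-C2 and C8-C9. C1-C6 rises to a double bond, and C2-C9 drops to a single bond. Every atom of both partners ends up in the drawn product, `O=C1O[C@H]2C=C[C@@H]1C[C@H]2c1cccc(Cl)c1`.

As drawn, from left to right, this step is a Diels-Alder reaction of a 2-pyrone with an alkene.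

With nothing displaced, the path should run in one stage through a single transition state, with no intermediate. The forecaster mistook C7 for the electron-poor end of the ring, which in this pyrone is C8, and reasoned that C2 was the nucleophilic end of the vinyl group. It expected C7-C2 to change before C8-C9 along the path. The transition state should be central, with both new bonds at intermediate lengths. The forecaster argued that the vinyl group was only modestly activated and that the ring gave up some stabilisation on reacting. The forecaster guessed a barrier from these two points.

Now for the calculation: the level is B3LYP-D3(BJ)/def2-SVP in the gas phase and the energies are given in electronic energy, unless something else is named; a barrier is counted from the complex of the two partners. The bond orders are of Wiberg's kind, in the IAO basis.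

The blind forecast that the path would run in one stage holds: the path has a single stage.

Where does the transition state lie? The transition state lies at 49% of the stretch of the path in which the bonds change. Look there at the pairs C7 and C2, and C8 and C9: 49% into the stretch of the path in which the bonds change, the electronic energy at B3LYP-D3(BJ)/def2-SVP in the gas phase stands at 24.9 kcal/mol above the complex of the two partners; C7-C2 is 2.13 Å long (bond order 0.44), C8-C9 is 2.25 Å long (0.36). The blind forecast that the transition state would be central holds: judged by how far the bond changes have come at the transition state, 41% on average (under 40% early, over 60% late), the transition state is central; the per cent of the stretch says where it lies on the way, which is another measure.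

How high is the climb to that point? The calculation puts it at a barrier of 27.2 kcal/mol in electronic energy above the complex of the two partners at ωB97M-V/def2-TZVP//B3LYP-D3(BJ)/def2-SVP in the gas phase, beside a barrier of 24.9 kcal/mol in electronic energy above the complex of the two partners at B3LYP-D3(BJ)/def2-SVP in the gas phase. The blind forecast of 23.0 kcal/mol for the barrier in electronic energy above the complex of the two partners at B3LYP-D3(BJ)/def2-SVP in the gas phase came out 1.9 kcal/mol too low, which counts as a hit.

Do C7-C2 and C8-C9 change together or one after the other? C7-C2 reaches half of its change at 52% of the stretch of the path in which the bonds change; C8-C9 reaches half of its change at 58% of that stretch. The blind forecast that C7-C2 would change before C8-C9 along the path has the numbers leaning in its favour: they put C7-C2 ahead, though not by enough on every measure for a firm call.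

Then take the same two bonds, C7-C2 and C8-C9, once more: 96% into the stretch of the path in which the bonds change, the electronic energy at B3LYP-D3(BJ)/def2-SVP in the gas phase stands at 4.8 kcal/mol below the complex of the two partners; C7-C2 is 1.66 Å long (bond order 0.91), C8-C9 is 1.74 Å long (0.87). The point at 96% of that stretch is not the path's end: its energy stands 8.6 kcal/mol above the minimum at the product end of the path. The step as a whole comes to a reaction energy of -13.4 kcal/mol in electronic energy between the minima at the two ends of the path at B3LYP-D3(BJ)/def2-SVP in the gas phase. With the geometries unchanged, a better level, ωB97M-V/def2-TZVP, gives this step a reaction energy of -21.2 kcal/mol.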